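Given `[CH4:5].C=NC(=O)[N:4]=[C:7]=O>>C=NC(=O)[NH:4][C:7](=O)[CH3:5]`, which bonds change, and how far does the barrier of this step move between two kinds of calculation?

The bonds to be made are C5-C7 and N4-H5, the bond to be broken is C5-H5, and N4-C7 drops to a single bond. A carbon-carbon bond forms, a hydrogen-nitrogen bond forms, a carbon-hydrogen bond breaks and a carbon-nitrogen double bond becomes a single bond: this step and the other members of its class, steps that start from two molecules, taken from a public data set and computed anew, share this pattern of bonds. For the class it counts which bonds change and which of them share an atom, nothing else in the molecules; no member has more than 10 non-hydrogen atoms.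

Let us take the two molecules in turn. One is methane: C5 is its carbon, bearing four hydrogens, and H5 is one of those hydrogens. The other is an open chain with an isocyanate group at one end, where N4 is doubly bonded to C7 and C7 is doubly bonded to a terminal oxygen. C7 bears no carbon in this molecule, and N4 bears no hydrogen. On its other side N4 is bonded to a carbonyl carbon, and that carbonyl carbon also bears the nitrogen of an imine whose far end is a methylene group. At the saddle point the reacting atoms C5, H5, N4 and C7 form a ring of four atoms. In the product, N4 bears the former H5 and stands between two carbonyl carbons, and C7 bears the new methyl group of C5 beside its oxygen.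

On geometries from B3LYP-D3(BJ)/def2-SVP throughout: electronic energies in the gas phase, with barriers from the separated molecules. The barrier of this step: 66.7 kcal/mol at B3LYP-D3(BJ)/def2-SVP; 68.7 kcal/mol at ωB97M-V/def2-TZVP; the move, +2.0 kcal/mol. Eight of ten of the 76 steps of its class computed alike show a move between +1.5 kcal/mol and +6.8 kcal/mol, with a median of +3.7 kcal/mol: this step lies inside that span. For a next step of this class computed alike, add the class's median to its barrier at B3LYP-D3(BJ)/def2-SVP and allow 3.1 kcal/mol either way for the barrier at ωB97M-V/def2-TZVP: of the steps counted, eight of ten or more bear that out. With nothing added this step's barriers at B3LYP-D3(BJ)/def2-SVP and at ωB97M-V/def2-TZVP lie 2.0 kcal/mol apart; with the median added the sum reads 70.4 kcal/mol and misses by 1.7 kcal/mol: within the allowance. This step is itself among the 76 steps counted.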